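Which groups sit on or next to the reacting atoms? In the reactant, `C[Si](C)(C)[C:6]1=[CH:9][CH:5]=[CH:4][S:3][C:7]1(C)C`, C7 carries two methyl groups, and its ring neighbour C6 carries a trimethylsilyl group. S3 stands between C7 and C4, and each of C4, C5 and C9 carries one hydrogen. The ring has six members, five carbons and one sulfur, with double bonds at C6-C9 and C5-C4.

What stands on the other side? The product is `C[Si](C)(C)[C:6](=[C:7](C)C)/[CH:9]=[CH:5]\[CH:4]=[S:3]`, an open chain that runs S3, C4, C5, C9, C6, C7.

As drawn, from left to right, this step is a six-electron ring opening of a 2H-thiopyran, in which the bond from sulfur to the saturated ring carbon breaks, to an open-chain thiocarbonyl compound with a cis middle double bond.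

Which bonds are gone, and which are new? S3-C7 is lost. No pair of atoms that is apart in the reactant is bonded in the product.

Which bonds change their drawn order? S3-C4 rises to a double bond, as do C7-C6 and C9-C5. C6-C9 drops to a single bond, and C5-C4 drops to a single bond.

What stands at the two ends of the chain? S3 ends it, with C4 as its one neighbour. At the other end stands C7, which bears no hydrogen: its neighbours are C6 and the two methyl carbons.

By reaction energy is meant the difference between the reactant and the product, each at its lowest located minimum; the energies are electronic, in the gas phase; both levels are run on one set of geometries, from B3LYP-D3(BJ)/def2-SVP. From M06-2X/def2-TZVP to ωB97M-V/def2-TZVP this step's reaction energy goes from 19.4 kcal/mol to 20.4 kcal/mol: the reaction energy shifts by +1.0 kcal/mol. Over 290 counted steps of this class, shifts run from +0.8 kcal/mol to +1.7 kcal/mol in eight cases of ten, with a median of +1.4 kcal/mol; this step, one of those counted, lies inside that span. For a further step in this class, add 1.4 kcal/mol to its reaction energy at M06-2X/def2-TZVP to estimate the one at ωB97M-V/def2-TZVP, allowing 0.6 kcal/mol, that span's farthest reach from its median; the margin is on the shift between the two levels alone, not on how accurate either level is. Worked on this step, 19.4 kcal/mol plus 1.4 kcal/mol makes 20.8 kcal/mol; the calculation at ωB97M-V/def2-TZVP has 20.4 kcal/mol; the difference, 0.4 kcal/mol, is inside the margin.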